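Which bonds change in the step `COc1ccc([C@@](C)(/C=C/C2=C(C)CCCC2(C)C)[OH:1])cc1.CN(C)c1cc[n+:5]([C:8](C)=O)cc1.CC(C)C(=O)[O-:9]>>COc1ccc([C@@](C)(/C=C/C2=C(C)CCCC2(C)C)[O:1][C:8](C)=O)cc1.CC(C)C(=O)[OH:9].CN(C)c1cc[n:5]cc1`, what does its transition state look like, and how high is its barrier?

The bonds to be made are O1-C8 and H1-O9; the bonds to be broken are C8-N5 and O1-H1. The change drawn is an acyl transfer from an acyl pyridinium ion to an alcohol, with a carboxylate taking the proton.

O1 is the hydroxyl oxygen of the substrate and carries H1. The carbon bearing O1 also holds a methyl group, a benzene ring with a methoxy group para to it, and an alkene chain. C8 is the carbonyl carbon of the acetyl dimethylaminopyridinium, joined to a methyl group, to its carbonyl oxygen and to N5. N5 is the ring nitrogen and carries the formal positive charge, and the dimethylamino group stands on the ring carbon opposite it. O9 is an oxygen of the isobutyrate and carries the formal negative charge. Here C8 exchanges N5 for O1, and H1 exchanges O1 for O9.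

How long are these bonds at the saddle point? Does H1 stand nearer to O1 or to O9? How much of the bond between C8 and N5 remains there?

The bonds that break show C8-N5 of length 1.47 Å in the path's first minimum and O1-H1 measuring 1.00 Å at the path's start. The bonds that form show O1-C8 measuring 1.36 Å at the path's end and H1-O9 measuring 0.98 Å at the product end of the path. The optimised saddle point has 1.88 Å for O1-C8 and 1.15 Å for H1-O9 and 1.55 Å for C8-N5 and 1.27 Å for O1-H1 at the saddle point.

Bond orders are Wiberg values, taken from GFN2-xTB. Around C8, the computation yields an O1-C8 bond order of 0.41 in the transition structure beside a C8-N5 bond order of 0.79. Around H1, the corresponding values are an H1-O9 bond order of 0.49 beside an O1-H1 bond order of 0.34.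

How high is the barrier, and where does the step finish? For the energies, values are gas-phase electronic energy, counted from the minimum at the start of the path; at the reactant end the molecules form a single complex. OrbMol v2 (a neural network potential) supplied both geometries and energies. The potential was built to copy ωB97M-V/def2-TZVPD. A small network trained on related steps at the potential's target DFT level corrected the electronic energies. The computation finds an activation barrier of 10.8 kcal/mol. The step comes out with an energy of reaction of -16.2 kcal/mol from start to end of the path, where the products stay together as one complex. Just one starting arrangement and conformer of the partners was followed. Electronic energies contain no zero-point energy, while a hydrogen moves in this step. The path ends with the pyridine off the carbon, and a shallow adduct in between cannot be ruled out at the reference level.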